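`C[C@@:4]1(c2ccc(F)cc2)[CH2:7][C:6](=O)[O:3]1`

On C4 of the lactone sit a methyl group and a para-fluorophenyl ring, and next to it stands C7, a methylene carbon: `C[C@@:4]1(c2ccc(F)cc2)[CH2:7][C:6](=O)[O:3]1>>C[C:4](c1ccc(F)cc1)=[CH2:7].O=[C:6]=[O:3]`. As drawn, from left to right, this step is a loss of carbon dioxide from a beta-lactone ([2+2] cycloreversion to an alkene). The reactant is a four-membered ring of C4, C7, C6 and O3. C6 is the carbonyl carbon of the ring ester, bonded to C7 and to O3 and bearing an exocyclic oxygen, and O3 links C6 to C4. C4 is a stereocentre as drawn and carries no hydrogen, whereas C7 carries two. Two bonds break, C7-C6 and C4-O3, and these are opposite edges of the ring. C7-C4 rises to a double bond, which makes the organic product a styrene with a terminal methylene at C7, and C4 is no stereocentre in this alkene. O3-C6 rises to a double bond as well, and C6 leaves with its two oxygens as carbon dioxide.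

The structures are the gas-phase ones throughout, and a solvent model is laid on them in single-point calculations; every barrier is taken from the reactant at its lowest located minimum; barriers are told in electronic energy, at B3LYP-D3(BJ)/def2-SVP. In the gas phase this step's barrier is 30.0 kcal/mol; in a conductor-like polarizable continuum model of toluene it is 26.4 kcal/mol; that makes a shift of -3.6 kcal/mol. In the class as counted, 172 steps, the barrier shifts by a median of -2.1 kcal/mol, in eight of ten steps by -3.5 kcal/mol to -0.3 kcal/mol; this step is one of the counted; it lies below that span. When a further step of the class is taken up, the class's rule gives that step's barrier in the conductor-like model of toluene as the one in the gas phase less 2.1 kcal/mol, plus or minus 1.8 kcal/mol (so far does the span reach from its median); such a margin leaves the continuum model's own error aside; at 1.8 kcal/mol the margin is over half of the median's 2.1 kcal/mol: the rule says which way the barrier shifts rather than how far. This step's barrier by the rule is 30.0 kcal/mol less 2.1 kcal/mol, which is 27.9 kcal/mol, and the calculation in the conductor-like model of toluene has 26.4 kcal/mol, a distance of 1.5 kcal/mol, inside the margin; had nothing been taken off, 3.6 kcal/mol would lie between the two; the margin goes by the span's longer side, so a step past the end that lies nearer the median may still be inside it.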